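Let us put on the board what the forecaster could see, and what not. It had the two structures, `C/[C:9]([C:8](=[O:1])[C:4](N)=O)=[CH:5]\O` going to `C[C:9](=[C:8]=[O:1])[CH:5](O)[C:4](N)=O`, the list of bonds that change, and the method and the medium. It had no energy, no distance and no bond order from the calculation.

We read the drawing ourselves. C4 is the carbon of the primary amide group, and in the reactant it is bonded to the ketone carbon C8. C8 is joined to C9, which carries a methyl group, and C9 is doubly bonded to C5, the carbon that bears the hydroxyl group. In the product the amide carbon stands on C5. So C8-C4 breaks and C4-C5 forms. C9-C5 drops to a single bond, C8-C9 rises to a double bond, and what remains at C8 is a ketene unit with O1 at its end. The atoms C4, C8, C9 and C5 make up the four-membered ring of the transition state, and O1 stands outside that ring.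

Now the forecaster's reasoning. The forecaster pictured the amide carbon bridging C8 and C5 across C9, in a four-membered arrangement with poor overlap, and it reasoned that a thermal shift of this kind should be costly. It mistakenly thought that the enol oxygen would make C5 nucleophilic toward an electrophilic C4, and that this should help somewhat; in fact that oxygen makes C9 the nucleophilic end of the double bond, and C5 is the electrophilic end. The forecaster argued that the bond between the two carbonyl carbons would be weak, and that the developing ketene should assist its cleavage. It expected the product to lie above the conjugated reactant in energy, and it concluded that the barrier should be high. Because the step was thought to be endothermic, the forecaster expected a late transition state. The new bond should then be the shorter of the two, with the breaking bond stretched beyond it.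

We turn to the calculation, geometry first. The optimised saddle point has C4-C5 at 2.16 Å at the transition state. On that distance, the forecast of 1.95 Å for C4-C5 came out 0.21 Å too short. The bond that gives way comes next, and the same structure shows C8-C4 at 2.07 Å. The forecast of 2.10 Å for C8-C4 came out 0.03 Å too long, which counts as a hit. The saddle point carries a single imaginary frequency of 732i cm-1.

How far have the two bonds come at this point? A word on the measure before we answer: by bond order is meant the Wiberg bond order in the IAO basis, by charge the IAO charge, at B3LYP-D3(BJ)/def2-SVP. For the new bond, C4-C5 stands at 36% of its change in bond order at the transition state, and for the old one, C8-C4 stands at 61% of its change in bond order. In the calculation the two forming and breaking bonds have made 48% of their change in bond order on average. As to where the saddle point lies along the path, the blind forecast that the transition state would be late does not hold: the saddle point is central.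

What remains on the board is the height of the climb. Our convention for it is this: barriers are counted from the minimum at the reactant end of the path; unless something else is named they are given in electronic energy, in the gas phase, at M06-2X/def2-TZVP//B3LYP-D3(BJ)/def2-SVP. The shift of the amide carbon costs a 74.3 kcal/mol barrier in electronic energy above the minimum at the reactant end of the path at M06-2X/def2-TZVP//B3LYP-D3(BJ)/def2-SVP in the gas phase. For this height, the blind forecast of 40.0 kcal/mol for the barrier in electronic energy above the minimum at the reactant end of the path at M06-2X/def2-TZVP//B3LYP-D3(BJ)/def2-SVP in the gas phase came out 34.3 kcal/mol too low.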